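`[RhH:4]<-1(<-[P](C(C)C)(C(C)C)C(C)C)(<-[C-:3]#[O+])(<-[CH:2](c2c(c([nH]c(=O)n2COCCO)=O)C)=[CH2:1]1)<-[C-]#[O+]`

Next to the metal sit the hydride H4 and the alkene C1-C2, and C2 carries a uracil ring with a methyl group on one flank and, on the other, a nitrogen arm ending in an alcohol: `[RhH:4]<-1(<-[P](C(C)C)(C(C)C)C(C)C)(<-[C-:3]#[O+])(<-[CH:2](c2c(c([nH]c(=O)n2COCCO)=O)C)=[CH2:1]1)<-[C-]#[O+]>>[Rh:4](<-[P](C(C)C)(C(C)C)C(C)C)([C@H:2]([CH3:1])c1c(c(=O)[nH]c(=O)n1COCCO)C)(<-[C-:3]#[O+])<-[C-]#[O+]`. In the starting complex Rh4 holds triisopropylphosphine and two carbon monoxide ligands. The step is a hydride shift from rhodium to the end carbon of a bound alkene. By the drawing, C1-H4 forms, and Rh4-H4 and Rh4-C1 break. The alkene starts turned across the bond from Rh4 to H4 and must line up on the way. The origin of energies and geometries is OrbMol v2, a neural network potential.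

Given the drawing, the type of step and a note on the start, and no number, the forecaster took the start for a crowded rhodium hydride with a full electron count. It charged energy for the turn of the alkene and for the opening up of the carbonyls and the phosphine. It judged that the carbonyls, as strong acceptors, left the alkene only moderately back-bonded, which kept the shift affordable, and that the electron-poor ring polarised the alkene toward hydride delivery at C1. Against that it weighed the methyl and the nitrogen arm, which twisted the ring out of conjugation and crowded C2, and it settled on a barrier somewhat above that of a simple alkene. It pictured the product as an electron-short alkyl, perhaps with a weak contact at the metal. It reasoned that such insertions came out about even and that strain at the branched carbon cancelled the gain from the new carbon-hydrogen bond, which left the step slightly uphill. For the saddle point it imagined a four-centre arrangement, with H4 still firmly held by Rh4 and C1-H4 still long.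

Now the calculation. OrbMol v2 imitates ωB97M-V/def2-TZVPD, and a small network trained at this level on like steps corrected the electronic energies. Zero-point energy is missing from the electronic energies, while a hydrogen moves in this step. Energies are gas-phase electronic energy, measured from the first minimum. The hydrogen climbs over a barrier that comes to 13.2 kcal/mol. The barrier belongs to a single initial conformer. Forms with the ligands rearranged were not computed. The guess for the barrier, 12.5 kcal/mol, ended up 0.7 kcal/mol too low. The step ends 6.1 kcal/mol below its start. On the end minus the start the forecaster offered 1.0 kcal/mol, which is 7.1 kcal/mol too high.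

How far has the hydrogen left the metal at the top of the climb? In the reactant form Rh4-H4 is 1.55 Å, at the saddle point 1.63 Å. The guess for Rh4-H4 at the transition state, 1.67 Å, came out 0.04 Å too long. How far has it reached its carbon? C1-H4 is 1.53 Å in the transition state and 1.09 Å in the product form. For C1-H4 at the saddle point the forecast was 1.62 Å, 0.09 Å too long. How does the metal hold the alkene at that point? Rh4-C1 is 2.29 Å at the saddle, and Rh4-C2 stands at 2.28 Å at the saddle point. What happens inside the alkene itself? C2-C1 comes to 1.42 Å at the saddle point, against 1.40 Å in the reactant form and 1.54 Å in the product form. What shape do the four centres take? The angle C2-Rh4-H4 measures 76° at the saddle point, and at the saddle point the angle Rh4-H4-C1 comes to 93°. One carbonyl carries a label in the drawing, and its carbon gives a last reading. At the transition state Rh4-C3 is 1.89 Å; it is 1.93 Å in the reactant form and 1.89 Å in the product form.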